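Which bonds are made and broken in the step `N#CC[N:1]=[N+:8]=[N-:7].C1CC1[CH:4]=[CH2:5]>>N#CC[N:1]1[N:8]=[N:7][CH2:5][C@H:4]1C1CC1`, and what barrier does the calculation give for it? As drawn, from left to right, this step is a 1,3-dipolar cycloaddition of an azide to an alkene. The bonds to be made are N1-C4 and N7-C5. No bond has to be broken outright: N1-N8 drops to a single bond, C4-C5 drops to a single bond, and N8-N7 is drawn as a double bond on both sides of the arrow.

The azide `N#CC[N:1]=[N+:8]=[N-:7]` is a chain of three nitrogen atoms. N1 carries the cyanomethyl group, a methylene joined to a cyano group; N8, in the middle of the chain, bears the formal positive charge; and N7, at the free end, bears the formal negative charge. The alkene `[CH2:5]=[CH:4]C1CC1` has two different ends. C4 bears one hydrogen and the cyclopropyl group, and C5 is a methylene end. The pairing as drawn joins the substituted nitrogen N1 to the substituted carbon C4, and the free end N7 to the methylene end C5. The three-membered carbon ring and the cyano group are drawn intact on both sides of the arrow. At the saddle point, N1, N8, N7, C5 and C4 form a ring of five atoms.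

The product `N#CC[N:1]1[N:8]=[N:7][CH2:5][C@H:4]1C1CC1` has a new five-membered ring and carries no formal charges. In it, N1 bears the cyanomethyl group and three single bonds in all, C4 is a stereocentre bearing the cyclopropyl group, and C5 is a ring methylene bonded to N7.

Electronic energies in the gas phase, barriers from the separated molecules; both levels on geometries from B3LYP-D3(BJ)/def2-SVP. From B3LYP-D3(BJ)/def2-SVP to ωB97M-V/def2-TZVP this step's barrier goes from 10.5 kcal/mol to 16.9 kcal/mol: by +6.4 kcal/mol. Among the 443 steps of its class computed alike the median move is +6.3 kcal/mol; between +5.4 kcal/mol and +7.2 kcal/mol lie eight of ten: this step lies inside that span. A next step of this class computed alike: its barrier at B3LYP-D3(BJ)/def2-SVP plus the class's median, give or take 0.9 kcal/mol, is what to expect at ωB97M-V/def2-TZVP: it held in eight of ten or more of these steps. Held against this step: the sum, 16.8 kcal/mol, lies 0.1 kcal/mol from the barrier at ωB97M-V/def2-TZVP, 16.9 kcal/mol: inside the allowance.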